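Take the structures as drawn and look at what sits on the reacting atoms: `C=C/[CH:3]=[N+:7](/C)[O-:6].COC[N:9]=[CH2:4]>>C=C[C@H:3]1[N:7](C)[O:6][CH2:4][N:9]1COC`. As drawn, from left to right, this step is a 1,3-dipolar cycloaddition of a nitrone to an imine.

What does the nitrone carry? C3 bears a hydrogen and a vinyl group, and a double bond joins it to N7. N7 bears a methyl group and O6, with the positive formal charge on N7 and the negative formal charge on O6. The carbon-carbon double bond of the vinyl group stands in the reactant and in the product alike, outside the bonds that change. And the imine? Its double bond joins N9 to C4. C4 is a methylene end with two hydrogens, and N9 bears a methoxymethyl group.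

Which bonds have to change? Two bonds form: C3-N9 links the carbon of the nitrone to the nitrogen of the imine, and O6-C4 links the oxygen of the nitrone to the methylene end. C3-N7 drops to a single bond, and N9-C4 drops to a single bond. N7-O6 is drawn as a single bond on both sides. At the saddle point the reacting atoms C3, N7, O6, C4 and N9 form a ring of five atoms, and the transition state is endo.

What is new in the product? It is a neutral five-membered ring with one oxygen and two nitrogens in it, and both formal charges are gone. C3 now bears two ring nitrogens beside its vinyl group and hydrogen, and it is drawn as a stereocentre.

On geometries from B3LYP-D3(BJ)/def2-SVP throughout: electronic energies in the gas phase, with barriers from the separated molecules. The barrier of this step: 20.1 kcal/mol at B3LYP/def2-SVP; 11.9 kcal/mol at B3LYP-D3(BJ)/def2-SVP; the move, -8.2 kcal/mol. Eight of ten of the 47 steps of its class computed alike show a move between -8.9 kcal/mol and -6.7 kcal/mol, with a median of -8.0 kcal/mol: this step lies inside that span. For a next step of this class computed alike: add the class's median to the barrier at B3LYP/def2-SVP and allow for 1.3 kcal/mol: in eight of ten or more of these steps the sum lay that near the barrier at B3LYP-D3(BJ)/def2-SVP. For this step too the sum came within the allowance: 12.1 kcal/mol, 0.2 kcal/mol from its barrier at B3LYP-D3(BJ)/def2-SVP; taken as it is, the barrier at B3LYP/def2-SVP misses that at B3LYP-D3(BJ)/def2-SVP by 8.2 kcal/mol; this step is one of the 47 steps counted.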